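`C/[N+:2]([O-:8])=[CH:5]/c1ccc(Cl)cc1.C/[CH:4]=[CH:6]\C=O`

The ring of atoms in which the bonds change holds five atoms, C5, N2, O8, C6 and C4, in this step: `C/[N+:2]([O-:8])=[CH:5]/c1ccc(Cl)cc1.C/[CH:4]=[CH:6]\C=O>>C[N:2]1[O:8][C@@H:6](C=O)[C@@H:4](C)[C@H:5]1c1ccc(Cl)cc1`. As drawn, from left to right, this step is a 1,3-dipolar cycloaddition of a nitrone to an alkene.

What has to happen inside that ring? C5-C4 forms. O8-C6 forms. C5-N2 drops to a single bond. C4-C6 drops to a single bond. The product is a saturated five-membered ring. N2 carries a methyl group, C5 the chlorophenyl ring, C4 a methyl group and C6 the formyl group. The transition state is exo, with the formyl group as reference, and s-cis.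

How high is this saddle point, and does one number say it? A convention comes first: unless the sentence names something else, read every energy as electronic energy at ωB97M-V/def2-TZVP on geometries from B3LYP-D3(BJ)/def2-SVP in the gas phase and every barrier as measured from the separated molecules. On that convention the calculation finds a 15.4 kcal/mol barrier in electronic energy above the separated molecules at ωB97M-V/def2-TZVP//B3LYP-D3(BJ)/def2-SVP in the gas phase.

Does that number stay put once the vibrations of the molecules enter? With zero-point energy the same saddle point stands at a 16.8 kcal/mol barrier in electronic energy with zero-point energy above the separated molecules at ωB97M-V/def2-TZVP//B3LYP-D3(BJ)/def2-SVP in the gas phase.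

What about enthalpy? The next entry is a 16.2 kcal/mol barrier in enthalpy above the separated molecules at ωB97M-V/def2-TZVP//B3LYP-D3(BJ)/def2-SVP in the gas phase. Going from electronic energy to enthalpy at B3LYP-D3(BJ)/def2-SVP in the gas phase moves the barrier, counted from the separated molecules, by 0.8 kcal/mol: the two values count as about the same.

And free energy? The harmonic treatment yields a 30.6 kcal/mol barrier in free energy (harmonic, 1 atm) above the separated molecules at ωB97M-V/def2-TZVP//B3LYP-D3(BJ)/def2-SVP in the gas phase. Going from electronic energy to free energy (harmonic, 1 atm) at B3LYP-D3(BJ)/def2-SVP in the gas phase raises the barrier, counted from the separated molecules, by 15.2 kcal/mol.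

How much rests on the soft vibrations? The treatment of low modes after Grimme gives each vibration an entropy between that of a harmonic oscillator and that of a free rotor, closer to the rotor the softer the vibration, while zero-point energy and enthalpy stay harmonic. This treatment yields a 31.2 kcal/mol barrier in free energy (low modes after Grimme, 1 atm) above the separated molecules at ωB97M-V/def2-TZVP//B3LYP-D3(BJ)/def2-SVP in the gas phase.

What does the standard state do? The harmonic treatment now comes to a 28.7 kcal/mol barrier in free energy (harmonic, 1 M) above the separated molecules at ωB97M-V/def2-TZVP//B3LYP-D3(BJ)/def2-SVP in the gas phase. The treatment after Grimme comes to a 29.3 kcal/mol barrier in free energy (low modes after Grimme, 1 M) above the separated molecules at ωB97M-V/def2-TZVP//B3LYP-D3(BJ)/def2-SVP in the gas phase.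

Where does the step lead? The path ends with a reaction energy that comes to -19.3 kcal/mol in electronic energy between the minima at the two ends of the path at ωB97M-V/def2-TZVP//B3LYP-D3(BJ)/def2-SVP in the gas phase. The geometry method gives a reaction energy that comes to -9.5 kcal/mol in electronic energy between the minima at the two ends of the path at B3LYP-D3(BJ)/def2-SVP in the gas phase.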